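`FC(F)(F)c1ccc([N:4]=[N+:1]=[N-:6])cc1.CO[C:8](C)=[CH2:5]`

Two bonds have to be made, N4-C5 and N6-C8, and the step as drawn is `FC(F)(F)c1ccc([N:4]=[N+:1]=[N-:6])cc1.CO[C:8](C)=[CH2:5]>>CO[C@:8]1(C)[N:6]=[N:1][N:4](c2ccc(C(F)(F)F)cc2)[CH2:5]1`. I take the left side. N4 carries the benzene ring with the trifluoromethyl group. N1 stands in the middle of the chain of three nitrogens and bears the positive formal charge. N6 stands at the free end and bears the negative one. In the other partner, C5 is a methylene end. C8 carries a methoxy group and a methyl group, and a double bond joins it to C5.

Now the bonds that give way. No bond is lost outright. C5-C8 drops to a single bond. N4-N1 drops to a single bond. N6-N1 is drawn double on both sides, so I give it no change of my own. On the right side I count the ring: N6, N1, N4, C5 and C8, five atoms. The formal charges are gone there, and the methoxy and methyl groups both stay on C8.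

As drawn, from left to right, this step is a 1,3-dipolar cycloaddition of an azide to an alkene. Along the path the bonds change in one stage.

I turn to the energies. Energies are given in electronic energy at B3LYP-D3(BJ)/def2-SVP in the gas phase and a barrier is counted from the complex of the two partners, unless something else is named. The bond orders are of Wiberg's kind, in the IAO basis.

I watch two pairs of atoms, N4 with C5 and N6 with C8. Once 4% of the stretch of the path in which the bonds change lies behind, the electronic energy at B3LYP-D3(BJ)/def2-SVP in the gas phase has come to 14.9 kcal/mol above the complex of the two partners; N4-C5 measures 2.48 Å (bond order 0.07), N6-C8 measures 2.60 Å (0.06).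

Where does the transition state lie? 41% of the stretch of the path in which the bonds change lies before the transition state.

How far have the bond changes come there? Judged by how far the bond changes have come at the transition state, 34% on average (under 40% early, over 60% late), the transition state is early; the per cent of the stretch says where it lies on the way, which is another measure.

How high is the transition state? The calculation finds a 22.8 kcal/mol barrier in electronic energy above the complex of the two partners at B3LYP-D3(BJ)/def2-SVP in the gas phase. Next to it stands a 27.3 kcal/mol barrier in electronic energy above the complex of the two partners at ωB97M-V/def2-TZVP//B3LYP-D3(BJ)/def2-SVP in the gas phase.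

I go back to the same pairs, N4 with C5 and N6 with C8. Once 74% of the stretch of the path in which the bonds change lies behind, the electronic energy at B3LYP-D3(BJ)/def2-SVP in the gas phase has come to 10.2 kcal/mol above the complex of the two partners; N4-C5 measures 1.81 Å (bond order 0.74), N6-C8 measures 1.84 Å (0.69).

At 74% of that stretch the path is not yet at its end: the energy there lies 32.5 kcal/mol above the minimum at the product end of the path. The calculation gives a -22.3 kcal/mol reaction energy in electronic energy between the minima at the two ends of the path at B3LYP-D3(BJ)/def2-SVP in the gas phase.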